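Look at the two alkenes as drawn. `[CH2:6]=[C:7](C)SC` and `[CH2:6]=[C:7](C)[N+](=O)[O-]` both have a bare methylene end, C6, and a substituted carbon, C7, that holds a methyl group. The one thing that differs is the remaining group on C7: a methylthio group in one alkene, a nitro group in the other. Each alkene meets the same diazo partner, `[CH2:5]=[N+:2]=[N-:4]`. C5-C6 forms between the carbon of the diazo partner and the methylene end, and N4-C7 forms between the terminal nitrogen and the substituted carbon. The product is a five-membered ring with a nitrogen-nitrogen double bond, `CS[C@]1(C)CCN=N1` in the methylthio case. The group that changes sits directly on an atom that gains a bond.

The forecaster reasoned that the carbon end of the diazo partner was its nucleophilic end. It reasoned that the barrier would depend on how low the empty orbital of the alkene lay and how large that orbital was on C6. A nitro group on C7 should pull density out of the double bond and bring that orbital down. A methylthio group should push density in from the sulfur lone pair and lift that orbital. The forecaster concluded that the nitro member would have the lower barrier and guessed how wide the gap would be.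

The level is ωB97M-V/def2-TZVP//B3LYP-D3(BJ)/def2-SVP in the gas phase and the energies are given in electronic energy, unless something else is named; a barrier is counted from the separated molecules. The blind forecast that the nitro member would have the lower barrier holds: the barrier in electronic energy above the separated molecules at ωB97M-V/def2-TZVP//B3LYP-D3(BJ)/def2-SVP in the gas phase for the nitro member, 9.4 kcal/mol, is lower than that for the methylthio member, 16.6 kcal/mol. As for the size of the gap, the blind forecast of 7.0 kcal/mol for the gap by which the nitro member would lie below the other, both barriers taken in electronic energy above the separated molecules at ωB97M-V/def2-TZVP//B3LYP-D3(BJ)/def2-SVP in the gas phase, came out 0.2 kcal/mol too small, which counts as a hit. Read from the methylthio side, the barrier in electronic energy above the separated molecules at ωB97M-V/def2-TZVP//B3LYP-D3(BJ)/def2-SVP in the gas phase of the methylthio member lies 7.2 kcal/mol above that of the nitro member. The barrier in electronic energy above the separated molecules at B3LYP-D3(BJ)/def2-SVP in the gas phase for the methylthio member, 12.3 kcal/mol, is higher than that for the nitro member, 5.6 kcal/mol.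

Now to each transition state, where the reacting atoms form a ring of five atoms in both members. By bond order is meant the Wiberg bond order in the IAO basis, by charge the IAO charge, at B3LYP-D3(BJ)/def2-SVP. In the calculation, the transition state is early in both members. The two members are about the same in the mean share of their change in bond order that the two forming bonds have made and the charge on C5, all at the transition state.

The bond to ask about is N4-C7, which closes on the carbon that carries the group. At the transition state of the nitro member, N4-C7 is less advanced than C5-C6. On how evenly the two new bonds change, the synchronicity at the transition state of the nitro member, 0.67, is smaller than that at the transition state of the methylthio member, 0.83. At the end of the step, the reaction energy in electronic energy between the separate, relaxed molecules of the two sides at ωB97M-V/def2-TZVP//B3LYP-D3(BJ)/def2-SVP in the gas phase for the nitro member, -39.2 kcal/mol, and that for the methylthio member, -40.0 kcal/mol, are about the same.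

The computed charges on the reacting atoms come next, starting at the carbon that carries the group: the charge on C7 at the transition state of the nitro member, 0.00 e, is more positive than that at the transition state of the methylthio member, -0.12 e. At the methylene end of the alkene, the charge on C6 at the transition state of the methylthio member, -0.30 e, is more negative than that at the transition state of the nitro member, -0.27 e. On the nitrogen that bonds to C7, the charge on N4 at the transition state of the methylthio member, -0.12 e, is more negative than that at the transition state of the nitro member, -0.06 e.

Does the charge on N4 at the transition state go along with the barrier in this pair?

In this pair the lower barrier in electronic energy above the separated molecules at ωB97M-V/def2-TZVP//B3LYP-D3(BJ)/def2-SVP in the gas phase goes with the less negative charge on N4 at the transition state.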